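`c1csc([C:5]#[N+:4][O-:6])c1.C/[CH:2]=[CH:3]/Cl`

The carbon atom C5 of `c1csc([C:5]#[N+:4][O-:6])c1` carries a thiophene ring and is bonded to N4, which in turn bears O6; as drawn, N4 has a formal positive charge and O6 a formal negative charge. In `C/[CH:2]=[CH:3]/Cl` the double bond joins C2, which bears a methyl group, to C3, which bears a chlorine atom. The product `C[C@H:2]1[O:6][N:4]=[C:5](c2cccs2)[C@@H:3]1Cl` contains a ring of five atoms: O6, N4, C5, C3 and C2. C5-C3 is a new bond, and O6-C2 is a new bond. C3-C2 drops to a single bond, and C5-N4 drops to a double bond. The thiophene ring stays on C5, the chlorine atom on C3 and the methyl group on C2. The step drawn here, read from left to right, is a 1,3-dipolar cycloaddition of a nitrile oxide to an alkene.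

How high is the saddle point on the way to this ring? How many numbers can that one saddle point carry, and how far apart do they stand? Unless the sentence names something else, read every energy as electronic energy at ωB97M-V/def2-TZVP on geometries from B3LYP-D3(BJ)/def2-SVP in the gas phase and every barrier as measured from the separated molecules. The calculation assigns this saddle point a barrier that comes to 14.1 kcal/mol above the separated molecules, in electronic energy at ωB97M-V/def2-TZVP//B3LYP-D3(BJ)/def2-SVP in the gas phase.

Vibrations are the next ingredient. Zero-point energy is the vibrational energy that a molecule keeps even in its lowest vibrational state. This correction leads to a barrier that comes to 14.9 kcal/mol above the separated molecules, in electronic energy with zero-point energy at ωB97M-V/def2-TZVP//B3LYP-D3(BJ)/def2-SVP in the gas phase. Going from electronic energy to electronic energy with zero-point energy at B3LYP-D3(BJ)/def2-SVP in the gas phase moves the barrier, counted from the separated molecules, by 0.8 kcal/mol: the two values count as about the same.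

What happens to the height with enthalpy? The saddle point then shows a barrier that comes to 14.4 kcal/mol above the separated molecules, in enthalpy at ωB97M-V/def2-TZVP//B3LYP-D3(BJ)/def2-SVP in the gas phase. Going from electronic energy to enthalpy at B3LYP-D3(BJ)/def2-SVP in the gas phase moves the barrier, counted from the separated molecules, by 0.3 kcal/mol: the two values count as about the same.

Free energy is the next kind, and which way does it move the number? The saddle point now carries a barrier that comes to 27.3 kcal/mol above the separated molecules, in free energy (harmonic, 1 atm) at ωB97M-V/def2-TZVP//B3LYP-D3(BJ)/def2-SVP in the gas phase. Going from electronic energy to free energy (harmonic, 1 atm) at B3LYP-D3(BJ)/def2-SVP in the gas phase raises the barrier, counted from the separated molecules, by 13.2 kcal/mol.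

Does the handling of the low vibrational modes alter this figure? The calculation arrives at a barrier that comes to 28.1 kcal/mol above the separated molecules, in free energy (low modes after Grimme, 1 atm) at ωB97M-V/def2-TZVP//B3LYP-D3(BJ)/def2-SVP in the gas phase. Going from electronic energy to free energy (low modes after Grimme, 1 atm) at B3LYP-D3(BJ)/def2-SVP in the gas phase raises the barrier, counted from the separated molecules, by 14.0 kcal/mol.

The standard state is the last term to vary. The harmonic treatment now yields a barrier that comes to 25.4 kcal/mol above the separated molecules, in free energy (harmonic, 1 M) at ωB97M-V/def2-TZVP//B3LYP-D3(BJ)/def2-SVP in the gas phase. Going from electronic energy to free energy (harmonic, 1 M) at B3LYP-D3(BJ)/def2-SVP in the gas phase raises the barrier, counted from the separated molecules, by 11.3 kcal/mol. The treatment after Grimme yields a barrier that comes to 26.2 kcal/mol above the separated molecules, in free energy (low modes after Grimme, 1 M) at ωB97M-V/def2-TZVP//B3LYP-D3(BJ)/def2-SVP in the gas phase. Going from electronic energy to free energy (low modes after Grimme, 1 M) at B3LYP-D3(BJ)/def2-SVP in the gas phase raises the barrier, counted from the separated molecules, by 12.1 kcal/mol.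

Where does the step lead? The step ends with a -36.9 kcal/mol reaction energy between the minima at the two ends of the path, in electronic energy at B3LYP-D3(BJ)/def2-SVP in the gas phase. The same minima show a -46.1 kcal/mol reaction energy between the minima at the two ends of the path, in electronic energy at ωB97M-V/def2-TZVP//B3LYP-D3(BJ)/def2-SVP in the gas phase.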